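`NCC[C:4](=O)[NH:6][CH3:9]`

Student: What happens to the barrier, and to the saddle point, when the group on C4 is changed?

Tutor: Name the bonds before anything else. C4-H9 forms, C9-H9 breaks and N6-C4 breaks, while C9-N6 rises to a double bond. The four reacting atoms make a ring of four atoms at the transition state. The reaction as drawn for the 2-aminoethyl member is `NCC[C:4](=O)[NH:6][CH3:9]>>NCC[CH:4]=O.[NH:6]=[CH2:9]`, and its reactant is `[CH3:9][NH:6][C:4](=O)CCN`. The diazenyl (cis) member has the reactant `[H]/N=N\[C:4](=O)[NH:6][CH3:9]`. The group that varies sits directly on C4, an atom that gains one bond and gives up another. How high is each barrier? How long is each changing bond at each saddle point? What charge sits on the reacting atoms?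

A word on conventions: barriers are counted from the reactant as the data set optimised it on its own; unless something else is named they are given in electronic energy, in the gas phase, at B3LYP-D3/TZVP. The energies are the RGD1 data set's own, at B3LYP-D3/TZVP; the set assigned each saddle point to its reaction with a trained classifier and reports no path followed from any of them at a DFT level; bond orders and charges are ours, at B3LYP-D3(BJ)/def2-SVP on the data set's geometries. On the two barriers, going from the diazenyl (cis) member to the 2-aminoethyl member lowers the barrier in electronic energy at B3LYP-D3/TZVP in the gas phase (above the reactant as the data set optimised it on its own) by 3.1 kcal/mol, from 95.9 kcal/mol to 92.8 kcal/mol.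

Now the two saddle points, side by side. For what follows, by bond order is meant the Wiberg bond order in the IAO basis, by charge the IAO charge, at B3LYP-D3(BJ)/def2-SVP on the data set's geometries. The varied group stands on C4. The bond to ask about next is N6-C4: N6-C4 at the transition state of the diazenyl (cis) member, 1.63 Å, is shorter than that bond at the transition state of the 2-aminoethyl member, 1.86 Å. Within the diazenyl (cis) member, at the transition state of the diazenyl (cis) member, C4-H9 is further along than N6-C4, and at the transition state of the diazenyl (cis) member, C9-H9 is further along than N6-C4. The hydrogen H9 sits between C9 and C4. For the bond it gives up, C9-H9 at the transition state of the 2-aminoethyl member, 1.48 Å, is shorter than that bond at the transition state of the diazenyl (cis) member, 1.64 Å.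

Where does each saddle point lie between its two sides? Here the transition state of the diazenyl (cis) member is late, whereas the transition state of the 2-aminoethyl member is central. For the products, the reaction energy in electronic energy at B3LYP-D3/TZVP in the gas phase (between the molecules of the two sides, each as the data set optimised it on its own) for the diazenyl (cis) member, 47.4 kcal/mol, is higher than that for the 2-aminoethyl member, 43.1 kcal/mol.

Then the charges. On the nitrogen, the charge on N6 at the transition state of the diazenyl (cis) member, -0.42 e, is more positive than that at the transition state of the 2-aminoethyl member, -0.52 e. On the methyl carbon, the charge on C9 at the transition state of the 2-aminoethyl member, -0.07 e, is more negative than that at the transition state of the diazenyl (cis) member, -0.02 e. For the remaining ring atoms, the two members are about the same in the charge on H9 and the charge on C4, all at the transition state.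

That leaves the new bond at C4. For its length, C4-H9 at the transition state of the 2-aminoethyl member, 1.32 Å, is longer than that bond at the transition state of the diazenyl (cis) member, 1.25 Å. Does the C4-H9 distance go along with the barrier in this pair?

In this pair the lower barrier in electronic energy at B3LYP-D3/TZVP in the gas phase goes with the longer C4-H9 distance at the transition state.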